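What sits on and next to the reacting atoms can be read from the drawing: `C/[N:8]=[N+:9](\C)[N-:5]C(=O)C(F)(F)F.C/[CH:6]=[CH:1]/OC(F)(F)F>>C[N:8]1[N:9](C)[N:5](C(=O)C(F)(F)F)[C@H:1](OC(F)(F)F)[C@H:6]1C`. The step drawn here, read from left to right, is a 1,3-dipolar cycloaddition of an azimine to an alkene. The azimine is a chain of three nitrogens, N8, N9 and N5. N8 carries a methyl group and is joined by a double bond to N9. N9 carries a second methyl group and the formal positive charge, and a single bond links it to N5. N5 carries the formal negative charge and a trifluoroacetyl group, whose carbonyl carbon is bonded directly to it. The alkene has two reacting carbons, C6 and C1, joined by a double bond, and each bears one hydrogen. C6 carries a methyl group, and C1 carries a trifluoromethoxy group, bonded through its oxygen; these two groups stand trans across the double bond as drawn. Two bonds form. N8-C6 joins the methyl-bearing terminal nitrogen of the azimine to the methyl-bearing carbon of the alkene, and N5-C1 joins the acylated nitrogen to the carbon that bears oxygen. N8-N9 drops to a single bond, and C6-C1 drops to a single bond. The product carries neither formal charge and is a five-membered ring of three nitrogens and two carbons, in the order N8, N9, N5, C1, C6. C1 and C6 are stereocentres in the product, each drawn with a defined configuration. As its zero a barrier has the separated molecules; a solvent model enters by single points alone, on the geometries optimised in the gas phase; barriers are told in electronic energy, at B3LYP-D3(BJ)/def2-SVP. The barrier of this step is 7.8 kcal/mol in the gas phase, 12.5 kcal/mol in a conductor-like polarizable continuum model of acetonitrile, and the shift is +4.7 kcal/mol. Among the steps counted for the class, 203 in all, the same change of medium shifts the barrier by +4.1 kcal/mol in the median, and by +1.7 kcal/mol to +6.3 kcal/mol in eight of ten; this step, itself counted, lies within that span. As for a further step of this class, add 4.1 kcal/mol to its barrier in the gas phase to estimate the one in the conductor-like model of acetonitrile, plus or minus 2.4 kcal/mol, the farthest that the span runs from its median; the margin takes up the spread of the shift: how near a continuum model comes to a real solvent is another matter; the margin of this class is larger than half of its median shift (2.4 kcal/mol against 4.1 kcal/mol): in eight of ten counted steps the barrier shifts the same way, by +1.7 kcal/mol at one end and +6.3 kcal/mol at the other. Taking this step as the case, 7.8 kcal/mol plus 4.1 kcal/mol is 11.9 kcal/mol; the calculation in the conductor-like model of acetonitrile gives 12.5 kcal/mol; the gap, 0.6 kcal/mol, lies inside the margin; the barrier in the gas phase, left as it is, lies 4.7 kcal/mol from the value computed in the conductor-like model of acetonitrile. This step's numbers are for its endo transition state. Endo and exo go by the alkene's methyl group here, and not by its ether group. This step's gas-phase barrier is better taken from ωB97M-V/def2-TZVP, which on the same geometries gives 17.9 kcal/mol.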